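Which bonds change in this step, and how high is its barrier?

Take it from the drawing, `COc1ccc([C:10]2=[C:9](Cl)[C:2](=[O:7])[C:5](=[O:6])[O:4]2)cc1>>COc1ccc([C:10]([C:9](Cl)=[C:2]=[O:7])=[O:4])cc1.[C-:5]#[O+:6]`, and look at what sits on and next to the reacting atoms. C10 carries a para-methoxyphenyl group, and C9 carries a chlorine atom. C2 bears O7 as a ketone carbonyl, and C5 bears O6 as a carbonyl whose carbon is also bonded to the ring oxygen O4. The step drawn here, read from left to right, is a loss of carbon monoxide from a furan-2,3-dione to an alpha-oxoketene.

The reactant `COc1ccc([C:10]2=[C:9](Cl)[C:2](=[O:7])[C:5](=[O:6])[O:4]2)cc1` has a five-membered ring of O4, C5, C2, C9 and C10, and the carbon-carbon double bond in that ring is C9-C10. C2 and C5 are neighbours, so the two carbonyl groups stand side by side in the ring. Two bonds break: O4-C5 and C5-C2. These two cuts free C5 with O6 as carbon monoxide, `[C-:5]#[O+:6]`, and C5-O6, drawn as a double bond in the reactant, is the triple bond of that molecule. O4-C10 rises to a double bond, which makes C10 a ketone carbon with O4 as its oxygen. C9-C10 drops to a single bond. C2-C9 rises to a double bond, and C9 and C2 are then the two carbons of the ketene unit. The other product, `COc1ccc([C:10](=[O:4])[C:9](Cl)=[C:2]=[O:7])cc1`, is an open chain that runs from the aryl group through C10, C9 and C2 to O7.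

Nothing was optimised in a solvent model: the gas-phase geometries are kept, and the energy in such a model is computed on them as they are; barriers are heights above the reactant at its lowest located minimum; the level is B3LYP-D3(BJ)/def2-SVP throughout, and the kind of energy is electronic. In a conductor-like polarizable continuum model of acetonitrile this step's barrier is 40.0 kcal/mol; in the SMD (solvation model based on density) continuum model of acetonitrile it is 41.2 kcal/mol, and the shift is +1.2 kcal/mol. Looking at all 368 counted steps of this class, a median shift of +1.2 kcal/mol is found, and a span of +0.9 kcal/mol to +1.5 kcal/mol for eight of ten; this step, itself counted, lies within that span. Should a further step of the class come up, add 1.2 kcal/mol to its barrier in the conductor-like model of acetonitrile to estimate the one in the SMD model of acetonitrile, in most cases within 0.3 kcal/mol, the span's greatest distance from the median; the margin is on the shift alone, not on how true either model is. Put to this step, the rule gives 40.0 kcal/mol plus 1.2 kcal/mol, or 41.2 kcal/mol: to the tenth the barrier computed in the SMD model of acetonitrile; without the 1.2 kcal/mol of the rule the gap is 1.2 kcal/mol.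

How often such an estimate holds was counted on some computed cases of the class; for further cases it may hold less often.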